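Student: What exactly is "the barrier" of this step, `FC(F)(F)[CH2:7]\[CH:8]=[CH:5]/[CH:11]=[CH:4]\[CH:9]=[CH:6]\Cl>>FC(F)(F)/[CH:7]=[CH:8]/[CH:5]=[CH:11]\[CH:4]=[CH:9]/[CH2:6]Cl`?

Tutor: Start with the bonds: H7-C7 breaks and H7-C6 forms. The trifluoromethyl group stands on C7 and the chlorine atom stands on C6. Along the chain between these two carbons, C7-C8, C5-C11 and C4-C9 each rise to a double bond, and C8-C5, C11-C4 and C9-C6 each drop to a single bond. The step drawn here, read from left to right, is a [1,7]-sigmatropic hydrogen shift.

Now the open questions. How high does the saddle point stand above the reactant? Does that height depend on the kind of energy we quote? What happens on a change of level, and on a change of medium? One saddle point carries several correct numbers, and we can take them in turn.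

The level is ωB97M-V/def2-TZVP//B3LYP-D3(BJ)/def2-SVP in the gas phase and the energies are given in electronic energy, unless something else is named; a barrier is counted from the reactant at its lowest located minimum. On that footing, the step has a barrier in electronic energy above the reactant at its lowest located minimum at ωB97M-V/def2-TZVP//B3LYP-D3(BJ)/def2-SVP in the gas phase that comes to 30.6 kcal/mol.

Next come the vibrations. With zero-point energy, the calculation finds a barrier in electronic energy with zero-point energy above the reactant at its lowest located minimum at ωB97M-V/def2-TZVP//B3LYP-D3(BJ)/def2-SVP in the gas phase that comes to 27.8 kcal/mol.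

The enthalpy of activation is the enthalpy of the saddle point minus the enthalpy of the reactant. For this step it appears as a barrier in enthalpy above the reactant at its lowest located minimum at ωB97M-V/def2-TZVP//B3LYP-D3(BJ)/def2-SVP in the gas phase that comes to 27.0 kcal/mol.

The harmonic treatment of free energy yields a barrier in free energy (harmonic, 1 atm) above the reactant at its lowest located minimum at ωB97M-V/def2-TZVP//B3LYP-D3(BJ)/def2-SVP in the gas phase that comes to 29.7 kcal/mol. The separate treatment of the low modes yields a barrier in free energy (low modes after Grimme, 1 atm) above the reactant at its lowest located minimum at ωB97M-V/def2-TZVP//B3LYP-D3(BJ)/def2-SVP in the gas phase that comes to 29.0 kcal/mol. For the other standard state, we have a barrier in free energy (harmonic, 1 M) above the reactant at its lowest located minimum at ωB97M-V/def2-TZVP//B3LYP-D3(BJ)/def2-SVP in the gas phase that comes to 29.7 kcal/mol and a barrier in free energy (low modes after Grimme, 1 M) above the reactant at its lowest located minimum at ωB97M-V/def2-TZVP//B3LYP-D3(BJ)/def2-SVP in the gas phase that comes to 29.0 kcal/mol.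

Now keep the geometries and change the level. With the saddle point and the minima on both sides kept as optimised at B3LYP-D3(BJ)/def2-SVP, the barrier in electronic energy above the reactant at its lowest located minimum in the gas phase comes to 23.9 kcal/mol at B3LYP-D3(BJ)/def2-SVP, 28.8 kcal/mol at M06-2X/6-311+G(d,p), 22.4 kcal/mol at PBE0-D3(BJ)/def2-SVP, 26.0 kcal/mol at ωB97X-D/def2-SVP and 30.6 kcal/mol at ωB97M-V/def2-TZVP. Counted against the level of the geometries, going from B3LYP-D3(BJ)/def2-SVP to M06-2X/6-311+G(d,p)//B3LYP-D3(BJ)/def2-SVP, in electronic energy in the gas phase, raises the barrier, counted from the reactant at its lowest located minimum, by 4.9 kcal/mol. In the same way, going from B3LYP-D3(BJ)/def2-SVP to PBE0-D3(BJ)/def2-SVP//B3LYP-D3(BJ)/def2-SVP, in electronic energy in the gas phase, lowers the barrier, counted from the reactant at its lowest located minimum, by 1.5 kcal/mol. Finally, going from B3LYP-D3(BJ)/def2-SVP to ωB97X-D/def2-SVP//B3LYP-D3(BJ)/def2-SVP, in electronic energy in the gas phase, raises the barrier, counted from the reactant at its lowest located minimum, by 2.1 kcal/mol.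

The medium comes last, with two continuum models for each of two solvents. Going from the gas phase to a conductor-like polarizable continuum model of acetonitrile at B3LYP-D3(BJ)/def2-SVP, in electronic energy, moves the barrier, counted from the reactant at its lowest located minimum, by 0.8 kcal/mol, which counts as about the same, and going from the gas phase to the SMD (solvation model based on density) continuum model of acetonitrile at B3LYP-D3(BJ)/def2-SVP, in electronic energy, moves the barrier, counted from the reactant at its lowest located minimum, by 0.7 kcal/mol, which counts as about the same. Likewise, going from the gas phase to a conductor-like polarizable continuum model of toluene at B3LYP-D3(BJ)/def2-SVP, in electronic energy, moves the barrier, counted from the reactant at its lowest located minimum, by 0.4 kcal/mol, which counts as about the same, and going from the gas phase to the SMD (solvation model based on density) continuum model of toluene at B3LYP-D3(BJ)/def2-SVP, in electronic energy, moves the barrier, counted from the reactant at its lowest located minimum, by 0.2 kcal/mol, which counts as about the same.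

And where does the step lead? The step has a reaction energy of 2.2 kcal/mol in electronic energy between the minima at the two ends of the path at B3LYP-D3(BJ)/def2-SVP in the gas phase. It also has a reaction energy of 2.3 kcal/mol in electronic energy between the minima at the two ends of the path at ωB97M-V/def2-TZVP//B3LYP-D3(BJ)/def2-SVP in the gas phase.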